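`c1ccc(-[c:9]2[n:11][n:10][cH:1][n:2][n:7]2)nc1.C[C:4]#[CH:6]`

Which bonds have to be made between C9, C1, C4 and C6, and which have to be broken? Look at the reaction as drawn: `c1ccc(-[c:9]2[n:11][n:10][cH:1][n:2][n:7]2)nc1.C[C:4]#[CH:6]>>C[C:4]1=[CH:6][C@@:9]2(c3ccccn3)[N:11]=[N:10][C@@H:1]1[N:2]=[N:7]2`. The step drawn here, read from left to right, is a Diels-Alder reaction of an azine with an alkyne. You count two molecules on the left and one on the right. One molecule, `c1ccc(-[c:9]2[n:11][n:10][cH:1][n:2][n:7]2)nc1`, is built on a tetrazine: a six-membered ring of four nitrogens, N7, N2, N10 and N11, and two carbons, C9 and C1. The other, `[CH:6]#[C:4]C`, is propyne, with its triple bond between C6 and C4. What sits at the reacting atoms? C9 carries a pyridine ring, joined through the ring carbon next to the pyridine nitrogen, while C1 carries a hydrogen. C4 carries the methyl group, and C6 carries a hydrogen. Which end meets which? C9-C6 forms between the carbon with the pyridine ring and the alkyne carbon with the hydrogen, and C1-C4 forms between the ring carbon with the hydrogen and the alkyne carbon with the methyl group. Which bonds are gone? None: no bond breaks. What becomes of the bonds of the old ring? C9-N7, N2-C1, C9-N11 and N10-C1 each drop to a single bond, while N7-N2 and N11-N10 each rise to a double bond. C6-C4 drops from a triple to a double bond. The product, `C[C:4]1=[CH:6][C@:9]2(c3ccccn3)[N:7]=[N:2][C@H:1]1[N:10]=[N:11]2`, is bicyclic: you find C9 and C1 as its bridgeheads, linked by three bridges of two atoms each, C6 and C4, N7 and N2, N11 and N10. For both reaction energies the reactant side's energy is taken off the product side's: a difference between the separate, relaxed molecules of the two sides; in this class two molecules become one; the geometries, the harmonic frequencies and the energies all come from one level, B3LYP-D3(BJ)/def2-SVP in the gas phase. In electronic energy the reaction energy is -40.5 kcal/mol, with zero-point energy -37.3 kcal/mol: this step's correction comes to +3.2 kcal/mol. The correction is a change in zero-point energy, the energy that every vibration keeps even at absolute zero: two molecules end as one, so free motion has turned into further vibrations, and the product side holds more zero-point energy. Class aside, over 30,156 computed steps in which two molecules become one, none larger than 28 non-hydrogen atoms, +4.5 kcal/mol is the median correction, and from +3.4 kcal/mol to +5.6 kcal/mol lie four in five; without a class to go by, the rule by the count of molecules gives the estimate: the electronic reaction energy plus 4.5 kcal/mol, with a margin of 1.1 kcal/mol. That margin comes from the classes counted, most of them cycloadditions, and holds less often outside them. Among 182 counted steps of this class the median correction is +3.5 kcal/mol; +3.0 kcal/mol to +3.9 kcal/mol holds four in five; this step lies inside that range. To estimate the reaction energy with zero-point energy of a further step of this class, add 3.5 kcal/mol to its electronic reaction energy and allow a margin of 0.5 kcal/mol, that range's farthest reach from its median, which covers at least four in five of the counted steps; such a margin covers the correction alone and says nothing of how accurate either reaction energy is. The rule by the count of molecules, worked on this step, gives -36.0 kcal/mol where the calculation has -37.3 kcal/mol: 1.3 kcal/mol apart, outside that rule's margin of 1.1 kcal/mol. By the class's median, -40.5 kcal/mol plus 3.5 kcal/mol, the estimate for this step is -37.0 kcal/mol: a gap of 0.3 kcal/mol to the computed -37.3 kcal/mol, inside the class's margin of 0.5 kcal/mol; of the two the class's rule lands nearer.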